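At the reactant end of the path no bond has started to change, and the reaction as drawn is `C[C:3](=[O:10])[C:4](c1ccncc1)=[C:5]=[O:6].CO[C:7]#[CH:9]>>CO[c:7]1[o:10][c:3](C)[c:4](-c2ccncc2)[c:5](=[O:6])[cH:9]1`.

The step drawn here, read from left to right, is a [4+2] cycloaddition of an alpha-oxoketene with an alkyne to a 4H-pyran-4-one.

What are the two molecules at this end? The first, `C[C:3](=[O:10])[C:4](=[C:5]=[O:6])c1ccncc1`, is the alpha-oxoketene. C4 is doubly bonded to C5, and C5 is doubly bonded to O6. C4 also carries a pyridine ring, attached through the ring carbon opposite the nitrogen, and an acetyl group, whose carbon C3 holds O10 by a double bond and bears a methyl group. The second, `[CH:9]#[C:7]OC`, is the alkyne. C7 and C9 are joined by a triple bond; C7 carries a methoxy group and C9 carries a hydrogen atom.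

Which bonds are new? Two bonds form. O10-C7 joins the acetyl oxygen to the alkyne carbon with the methoxy group. C5-C9 joins the central carbon of the ketene to the alkyne carbon with the hydrogen atom. No bond breaks in this step.

What becomes of the bonds already present? O10-C3 drops to a single bond. C4-C5 also drops to a single bond. C3-C4 rises to a double bond. C7-C9 drops from a triple to a double bond.

What does the product look like? The structure `CO[c:7]1[cH:9][c:5](=[O:6])[c:4](-c2ccncc2)[c:3](C)[o:10]1` has a ring of six atoms, which runs O10, C3, C4, C5, C9, C7 and closes on O10.

What stands on each of these ring atoms? C3 keeps its methyl group and C4 its pyridine ring. C5 keeps O6 as a carbonyl oxygen outside the ring. C9 keeps its hydrogen atom and C7 its methoxy group. O10 stands between the carbon with the methyl group and the carbon with the methoxy group.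

How far along the path between these two ends have the forming bonds come at the saddle point, and where does that place this step among its like?

At B3LYP-D3(BJ)/def2-SVP in the gas phase: electronic energies, counted from the complex of the two partners; a bond's progress is the share made of its change in Wiberg bond order between the path's two ends.

12.7 kcal/mol is the barrier, -68.5 kcal/mol the reaction energy.

The saddle point in numbers: O10-C7 2.64 Å (bond order 0.02) and C5-C9 2.13 Å (bond order 0.29).

There the two forming bonds have come 14% of their way on the mean; in its class, 102 steps computed alike, the median is 24% and eight of ten lie between 15% and 27%: this step lies at the lower edge of that span, within a point of its end.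

Up to a reaction energy of -58.8 kcal/mol, their median, these steps make up the more downhill half, with saddle points at a median of 21%; the other half at 26%: in this class the bonds have come less far at the saddle points of the more downhill steps; this step is of the more downhill half.

Three classes, computed alike and ordered by their median reaction energies, each with that median and, behind it, the median of how far the bonds have come at its saddle points: this step's class, 102 steps: -58.8 kcal/mol, 24%; a six-electron ring closure of a dienylketene to a cyclohexa-2,4-dienone, 118 steps: -28.6 kcal/mol, 27%; a [1,5]-sigmatropic shift of an acyl group around a cyclopentadiene ring, 97 steps: -1.7 kcal/mol, 50%.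

In 0 of every 100 steps of this step's class the bond that stands in O10-C7's place is further along at the saddle point than the one in C5-C9's, in 81 the other way round; in 19 the two are level or no call can be made; in this step C5-C9 is the further along.

On a next step of this step's class allow for 9 points to either side of the class's median: eight of ten or more of its steps lie within that; less far the more downhill that next step is.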